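`[CH2:4]1[CH2:5][CH2:1][N:8]([CH2:3][C@@H:6]1[OH:2])C(c1ccc(C#Cc2ccc(OC)cc2)c(c1)F)=O`

A: Two groups sit next to the moving part: the carbonyl on N8, which leads to a fluorinated benzene ring and an alkyne arm, and the hydroxyl group on C6, joined through O2.

B: Here is the whole molecule: `[CH2:4]1[CH2:5][CH2:1][N:8]([CH2:3][C@@H:6]1[OH:2])C(c1ccc(C#Cc2ccc(OC)cc2)c(c1)F)=O`.

A: No bond forms or breaks: this is a piperidine ring leaving its chair.

B: The ring atoms run C1-C5-C4-C6-C3-N8, and N8 closes back onto C1. Atoms C1 and C3 flank N8, while C3 and C4 flank C6. The fluorine sits on the benzene ring next to the alkyne, and a methoxy group caps the far benzene ring, all outside the moving atoms. The chair is the one in which O2 on C6 is axial.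

A: Behind both geometries and energies stands a neural network potential named OrbMol v2. Before any of those energies existed, a forecaster saw only the drawing and the motion.

B: The forecaster started from the unsubstituted saturated six-membered ring, where leaving the chair meant climbing over a half-chair-like barrier to a twist-boat. It judged N8 almost planar, already flattening the ring there and softening the torsions around it, which trimmed both energies a little. The acyl group strained against C1 and C3, but that strain stayed along the whole path and largely cancelled. Axial O2 on C6 seemed only mildly crowded, so relief on leaving the chair counted for little, and the fluorinated aryl and alkyne arm lay too far away to matter. The main concern was an internal hydrogen bond in the gas phase from the axial hydroxyl across the ring to the amide oxygen, if the carbonyl pointed towards C3, which would stabilise the start and might stretch near the barrier. A twist-boat could keep or even improve that contact. It therefore settled on a barrier near the parent value and a twist-boat slightly below the parent's energy.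

A: What are the two ends of the step?

B: The ring begins as a chair and finishes as a twist-boat. The step ends before the opposite chair, which was not calculated. A chair with an axial group need not be the lower of the ring's two chairs.

A: How does the ring travel between those ends?

B: The total pucker of the ring moves from 0.56 Å through 0.55 Å at the transition state to 0.78 Å. In the chair the angle sum at N8 is about 355°, at the saddle point 351°, in the twist-boat about 350°. The group joined through C6-O2 turns as well.

A: And the energies along that path?

B: Values are gas-phase electronic energy, counted from the starting minimum. The ring makes a climb of 10.5 kcal/mol to the saddle point. The path was traced from a single starting conformer. The step ends 3.6 kcal/mol above its start. The profile also gives 6.9 kcal/mol for the reverse step. The potential aims to copy ωB97M-V in def2-TZVPD.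

A: How did the forecast do on those two energies?

B: For the barrier the guess, 10.5 kcal/mol, equals what was computed. On the end minus the start the forecaster said 4.5 kcal/mol, which is 0.9 kcal/mol too high.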